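`COC[C:6]1=[CH:9][CH2:4][N:5]=[N:2][C@@H:3]1c1ccccc1>>COC/[C:6]([CH:9]=[CH2:4])=[CH:3]/c1ccccc1.[N:5]#[N:2]`

`CC[C:6]1=[CH:9][CH2:4][N:5]=[N:2][C@@H:3]1c1ccccc1>>CC/[C:6]([CH:9]=[CH2:4])=[CH:3]/c1ccccc1.[N:5]#[N:2]`

The two reactions drawn here belong to one class: read from left to right, each is a retro-Diels-Alder loss of dinitrogen from a 3,6-dihydropyridazine to a diene.

The single change between the two structures is the group on C6: a methoxymethyl group in the methoxymethyl member, an ethyl group in the ethyl member. Everything else in the two drawings is identical. Each reactant is a six-membered ring with two adjacent nitrogen atoms joined by a double bond and one carbon-carbon double bond. Going round the ring, C3 carries a phenyl group and one hydrogen and is a stereocentre; N2 is bonded to C3 and doubly bonded to N5; N5 is bonded to the methylene carbon C4; C4 is bonded to C9, which bears one hydrogen and is doubly bonded to C6; and C6 is bonded to C3.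

In both members two bonds break, C4-N5 and C3-N2. N2-N5 rises to a triple bond. C4-C9 rises to a double bond. C6-C3 rises to a double bond. C9-C6 drops to a single bond.

The changed group sits on C6, an atom in neither of the breaking bonds. C6 is directly bonded to C3, one end of a breaking bond, and lies two bonds from C4, the end of the other.

The products are dinitrogen and an open-chain diene, in which C4 and C9 make up a vinyl group on C6 and C3 still bears the phenyl group. The methoxymethyl or ethyl group stays on C6.

No structure is optimised anew for the other kind of energy: geometries and harmonic frequencies are those of B3LYP-D3(BJ)/def2-SVP; either member's barrier starts from the reactant at its lowest located minimum; at 1.0 kcal/mol or less a gap counts as too close to call; the numbers compared are barriers at B3LYP-D3(BJ)/def2-SVP in the gas phase; for the free energies every molecule counts as an ideal gas at 1 atm and 298.15 K.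

The barriers in electronic energy are 9.2 kcal/mol for the methoxymethyl member and 10.3 kcal/mol for the ethyl member: the two lie 1.1 kcal/mol apart, and the methoxymethyl member has the lower barrier.

In free energy the barrier is 7.0 kcal/mol for the methoxymethyl member and 8.1 kcal/mol for the ethyl member; the gap is 1.1 kcal/mol, and the lower barrier is the methoxymethyl member's.

The barriers move by -2.2 kcal/mol for the methoxymethyl member and by -2.2 kcal/mol for the ethyl member between electronic energy and free energy: taken as the ethyl member's barrier less the methoxymethyl member's, the gap is +1.1 kcal/mol before the change and after, the same to the tenth.

Among 315 counted pairs that 253 reactions of the class form, barriers move by 1.8 kcal/mol in the median, gaps by 0.4 kcal/mol, each taken without its sign; in eight of ten pairs the gap moves by 0.7 kcal/mol at most; where the gap is called in electronic energy, in 144 pairs, the order holds in free energy in 120, turns in none and is too close to call in 24; this pair is one of those counted.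

Should a further pair of this class come up, the gap in electronic energy stands for the gap in free energy, give or take 0.7 kcal/mol in eight cases of ten; a barrier by itself moves by 1.8 kcal/mol in the median, at least twice as far as a gap (0.4 kcal/mol); none of these numbers says how accurate the harmonic treatment is.

Here the gap moves by 0.0 kcal/mol, which is within the allowance of 0.7 kcal/mol; the methoxymethyl member has the lower barrier in electronic energy and in free energy alike: the order holds.

How often such an estimate holds was counted on some computed cases of the class; for further cases it may hold less often.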